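`C[S@@:7]([C@@H:2](C#N)[CH3:4])=[O:8]`

The ring in which the bonds change at the transition state holds five atoms. It closes from C2 through C4, H4, O8 and S7 back to C2, and it belongs to this step: `C[S@@:7]([C@@H:2](C#N)[CH3:4])=[O:8]>>N#C[CH:2]=[CH2:4].C[S:7][OH:8]`.

What does the reactant bring to that ring? In `[CH3:4][C@H:2](C#N)[S@:7](C)=[O:8]`, S7 bears a methyl group, is joined to C2 and holds O8 by a double bond. C2 bears a hydrogen, the cyano group and C4. C4 is a methyl carbon, and H4 is one of its three hydrogens. Each of S7 and C2 is drawn as a stereocentre.

Which bonds must change? Setting the two sides of the arrow against each other answers that. One bond forms, H4-O8. Two bonds break, H4-C4 and C2-S7. C4-C2 rises to a double bond, and S7-O8 drops to a single bond.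

What comes out of the step? One molecule gives two. C2 and C4 become the doubly bonded carbons of `[CH2:4]=[CH:2]C#N`, with the cyano group still on C2 and with C4 now a methylene end. S7 and O8 stay joined in `C[S:7][OH:8]`, where S7 bears its methyl group and O8 bears the former H4.

What stands outside the ring at the transition state? The methyl group on S7, the cyano group, the hydrogen on C2 and the two hydrogens of C4 other than H4 all keep their bonds through the step. The drawn products hold no stereocentre, and every species as drawn is neutral, with no formal charge on any atom.

Each number in a solvent rests on single points at the gas-phase geometries, in electronic energy at B3LYP-D3(BJ)/def2-SVP, and is set against the gas phase; the barrier is counted from the minimum at the reactant end of the path; up to 0.5 kcal/mol counts as about the same.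

For this step the calculation gives a barrier of 19.3 kcal/mol in the gas phase.

In the conductor-like model acetonitrile raises the barrier by 2.4 kcal/mol and toluene raises it by 1.3 kcal/mol.

In SMD acetonitrile raises the barrier by 1.7 kcal/mol and toluene raises it by 0.5 kcal/mol: the second counts as about the same as in the gas phase.

For toluene SMD leaves the barrier 0.8 kcal/mol below the conductor-like model's, the larger of the two gaps between the models.

The charges are IAO charges.

The named atoms are the methyl carbon C4, its hydrogen H4, the carbon C2 that bears the cyano group, the sulfur S7 and the oxygen O8, and at them H4-O8 forms, H4-C4 and C2-S7 break, C4-C2 rises to a double bond and S7-O8 drops to a single bond.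

At the transition state the named atoms bear 0.60 e less charge, signs aside, than at the reactant end of the path.

Take the 7,221 steps computed alike whose named atoms bear over 0.10 e less charge, signs aside, at the transition state: in every 100 of them acetonitrile in the conductor-like model lowers the barrier in 31, leaves it about the same in 37 and raises it in 32; this step is among the 32 with the higher barrier; in SMD acetonitrile raises this step's barrier. On the same geometries the more reliable ωB97M-V/def2-TZVP gives this step a gas-phase barrier of 33.3 kcal/mol.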